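`O=C(c1c(OC)cc(N)c(Cl)c1)NC[N:1]1[C@H](c2c(C1)cccc2)CC.[Br:9][CH2:7]c1ccc(F)cc1`

How does the fluorobenzyl bromide become attached to the ring nitrogen of the substrate, and how high is the barrier?

Good question, and we can take it slowly, beginning with two bonds, N1-C7 and C7-Br9, in the step as drawn: `O=C(c1c(OC)cc(N)c(Cl)c1)NC[N:1]1[C@H](c2c(C1)cccc2)CC.[Br:9][CH2:7]c1ccc(F)cc1>>CC[C@H]1c2ccccc2C[N@@+:1]1(CNC(=O)c1cc(Cl)c(N)cc1OC)[CH2:7]c1ccc(F)cc1.[Br-:9]`. N1-C7 forms and C7-Br9 breaks. The change drawn is a substitution of halide by a tertiary amine.

Now, which groups stand on the reacting atoms? The substrate has a five-membered ring fused to a benzene ring. N1 carries three carbons: a ring methylene, the ring carbon bearing the ethyl group, and a methylene that links N1 to the amide nitrogen. Further out, the amide carbonyl carries a second benzene ring with chloro, amino and methoxy groups. C7 is a methylene that bears Br9 and the fluorinated benzene ring. In the product, N1 carries four carbons and a formal positive charge, and Br9 is a bromide ion.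

What do the two bonds look like in each picture? On the reactant side, the computed structure has a C7-Br9 separation of 1.97 Å at the reactant end. The transition state shows lengths of 2.08 Å for N1-C7 and 2.55 Å for C7-Br9 at the saddle point.

How far has each bond changed there? For this question, the charges and the Wiberg bond orders are those of GFN2-xTB. The same structure has N1-C7 with a bond order of 0.30 at the saddle point and C7-Br9 with a bond order of 0.48.

Which partner gives up charge, and which receives it? The substrate has given up charge at the saddle point, and the fluorobenzyl bromide has taken up charge at the transition state.

Turning to the product side, the computation returns an N1-C7 separation of 1.53 Å at the path's product end.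

That leaves your second question: how high does the barrier lie? Both energies and geometries were produced by OrbMol v2 (a neural network potential). For the number itself, note that barriers start from the complex of the two partners, as gas-phase electronic energy, save where noted. For this step the calculation shows a barrier that comes to 22.8 kcal/mol. The path began from a single initial conformer. The potential was built to copy ωB97M-V with def2-TZVPD.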